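`CC[N:4]1[C@H](C)[CH2:7]1`

N4-H7 to make and C7-H7 to break: what barrier does the step `CC[N:4]1[C@H](C)[CH2:7]1>>CC[NH+:4]1[C@H](C)[CH-:7]1` have, how far does it differ between two kinds of calculation, and where does it stand among its like? A hydrogen-nitrogen bond forms and a carbon-hydrogen bond breaks: this step and the other members of its class, steps that start from one molecule, taken from two public data sets and computed anew, share this pattern of bonds. Membership goes by the changing bonds and by which of them share an atom, not by what else the molecule bears; the largest member has 9 non-hydrogen atoms. The reactant is a neutral aziridine: a saturated three-membered ring of N4, C7 and a stereogenic carbon that carries a methyl group and one hydrogen. N4 is a tertiary amine nitrogen; beyond its two ring bonds it bears an ethyl group, and it has no hydrogen and no formal charge. C7 is a ring methylene carbon with two hydrogens, one of them H7. N4 and C7 are direct neighbours in the ring, and H7 starts on C7 and ends on N4, a shift between adjacent atoms. In the product N4 has four bonds, the new one being N4-H7, and a formal positive charge. C7, with C7-H7 broken, bears one hydrogen and a formal negative charge. Barriers from the minimum at the reactant end of the path, in electronic energy, in the gas phase, on geometries optimised at B3LYP-D3(BJ)/def2-SVP. The barrier of this step: 68.4 kcal/mol at M06-2X/def2-TZVP; 66.4 kcal/mol at ωB97M-V/def2-TZVP; the move, -2.0 kcal/mol. The class's own record, 223 steps computed alike: a median move of -1.2 kcal/mol, eight of ten from -2.5 kcal/mol to 0.0 kcal/mol: this step lies inside that span. The class moves by -1.2 kcal/mol in the median, by less than its allowance; on a single step the median may help or not; the barrier at ωB97M-V/def2-TZVP of a next step computed alike is estimated by its barrier at M06-2X/def2-TZVP with the class's median added, give or take 1.3 kcal/mol: of the steps counted, eight of ten or more bear that out. If nothing is added, this step's barrier at M06-2X/def2-TZVP is 2.0 kcal/mol off the one at ωB97M-V/def2-TZVP; with the median added the sum reads 67.2 kcal/mol and misses by 0.8 kcal/mol: within the allowance. This step belongs to the 223 steps counted.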